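`N#C[C:1](=[O:6])[CH2:8][OH:2]`

A cyano group and the carbonyl oxygen O6 sit on C1 of the hydroxy ketone on the left of `N#C[C:1](=[O:6])[CH2:8][OH:2]>>N#C[C@H:1]([OH:6])[CH:8]=[O:2]`, and next to C1 stands C8, which carries the hydroxyl group O2-H2 and two hydrogens, one of them H8.

A class here gathers steps in which the same bonds change; in this step a carbon-hydrogen bond forms, a hydrogen-oxygen bond forms, a carbon-hydrogen bond breaks, a hydrogen-oxygen bond breaks, a carbon-oxygen single bond becomes a double bond and a carbon-oxygen double bond becomes a single bond; its fellow members are steps that start from one molecule, from two public data sets, recomputed here.

In the steps of one class the same bonds change and the same ones share an atom; the members have at most 10 non-hydrogen atoms.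

The reactant is a chain of three carbons: the nitrile carbon, the carbonyl carbon C1 and the carbinol carbon C8. C1 carries no hydrogen as drawn, and its three neighbours are the nitrile carbon, O6 and C8. One molecule enters the step and one isomer of it leaves. H8 is exchanged between the two carbons: C8-H8 breaks and C1-H8 forms. H2 is exchanged between the two oxygens: O2-H2 breaks and O6-H2 forms. O2-C8 rises to a double bond and C1-O6 drops to a single bond. At the saddle point the reacting atoms C1, O6, H2, O2, C8 and H8 form a ring of six atoms. New in the product are a hydroxyl group on C1, now a stereocentre bearing the former H8 beside the cyano group, and an aldehyde group at C8.

B3LYP-D3(BJ)/def2-SVP, gas phase, for energies, geometries and harmonic frequencies alike; in this class one molecule passes through the saddle point, and both barriers count from the minimum at the reactant end of the path.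

Vibrations keep half a quantum each even at absolute zero: the zero-point energy; its change on the way to the saddle point goes into the barrier.

-3.3 kcal/mol: that is the correction of this step, whose barrier is 43.9 kcal/mol in electronic energy and 40.6 kcal/mol with zero-point energy.

Counted over 76 of the class's steps, the correction has a median of -4.2 kcal/mol; the middle four fifths reach from -5.1 kcal/mol to -3.3 kcal/mol; the step told here lies at the upper end of that range.

Taking 4.2 kcal/mol off the electronic barrier of each of these steps gave the one with zero-point energy to within 0.9 kcal/mol in at least four cases in five: the margin to keep.

Here: 39.7 kcal/mol with the median correction, 40.6 kcal/mol by the calculation: 0.9 kcal/mol apart, inside the margin.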